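The forecaster had the drawn structures, the bonds that change, the level and the medium to work from, and it saw no number of the calculation: no energy, no length, no view of the transition state. In front of it stood this reaction: `CC[C:9]#[N+:6][O-:5].C[C:4](Br)=[CH2:8]>>CC[C:9]1=[N:6][O:5][CH2:8][C@@:4]1(C)Br`. As drawn, from left to right, this step is a 1,3-dipolar cycloaddition of a nitrile oxide to an alkene. Partner A is `CC[C:9]#[N+:6][O-:5]`, which bears O5, N6 and C9, and partner B is `[CH2:8]=[C:4](C)Br`, which bears C4 and C8.

Read the drawing atom by atom. C9 carries the ethyl group and is drawn triple-bonded to N6, which has the formal plus charge, and O5 at the end of the chain has the formal minus charge. In the other molecule C4 carries a methyl group and a bromine and is double-bonded to C8, a methylene end. Two bonds form, C9-C4 and O5-C8, and a five-membered ring closes with O5 and N6 side by side in it. C4-C8 drops to a single bond, and C9-N6 is drawn double on the right-hand side.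

The forecaster reasoned that C9-C4 should be costly to make, since C4 would become a fully substituted carbon flanked by methyl and bromine. It reasoned that the ethyl group on C9 would add a further cost. It thought the bromine would draw electrons away from the double bond and weaken the orbital interaction behind the addition. It reasoned that bringing two molecules together should carry an entropic penalty as well. The forecaster concluded that all of this would push the free-energy barrier up. For the geometry, the forecaster expected C9-C4 to trail O5-C8 at the transition state and so to be the longer of the two. The forecaster judged that forming bonds of the contraction it had in mind would make the transition state central.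

Now the calculation. The optimised saddle point has a single imaginary frequency of 467i cm-1. Along the path the bonds change in one stage. Of the stretching of the two forming bonds in the imaginary mode, C9-C4 makes up 68%. Between the dipole carbon and the alkene carbon, the structure shows a C9-C4 distance of 2.20 Å at the transition state. The forecast of 2.30 Å for C9-C4 is 0.10 Å longer than the calculated value and counts as a hit. On the oxygen side of the coming ring, the geometry has an O5-C8 distance of 2.23 Å, and the forecast of 2.22 Å for O5-C8 is 0.01 Å shorter than the calculated value and counts as a hit. Once the ring is closed, the path ends with a C9-C4 distance of 1.51 Å at the product end of the path and an O5-C8 distance of 1.43 Å.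

For the next stretch, by bond order is meant the Wiberg bond order in the IAO basis, by charge the IAO charge, at B3LYP-D3(BJ)/def2-SVP. How far have the bonds come by the saddle point? The bond order of C9-C4 at the transition state, 0.31, and that of O5-C8, 0.27, are about the same. The bonds inside the two partners stand there at a bond order of 2.11 for C9-N6 at the transition state, a bond order of 1.61 for C4-C8 and a bond order of 1.39 for N6-O5. Now the charges, atom by atom. The oxygen appears as O5 with a charge of -0.39 e at the reactant end of the path and then as O5 with a charge of -0.31 e at the transition state. For the methylene end the path has C8 with a charge of -0.31 e at the reactant end of the path and then C8 with a charge of -0.25 e at the transition state. Across the pair, the calculation assigns a net charge of 0.01 e on partner A at the transition state and a net charge of -0.01 e on partner B at the transition state. In terms of progress, C9-C4 has made 31% of its change in bond order at the transition state, and O5-C8 has made 29% of its change in bond order. The two forming bonds have made 30% of their change in bond order on average. On where the saddle point stands along the path, the blind forecast that the transition state would be central does not hold: this is an early transition state.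

Energies come next, and one convention covers them: unless the sentence names something else, read every energy as free energy (low modes after Grimme, 1 M) at ωB97M-V/def2-TZVP on geometries from B3LYP-D3(BJ)/def2-SVP in the gas phase and every barrier as measured from the separated molecules. Start with the orbitals of the separate molecules. Partner A brings the HOMO of partner A at -6.8 eV at B3LYP-D3(BJ)/def2-SVP and the LUMO of partner A at 0.6 eV at B3LYP-D3(BJ)/def2-SVP. Partner B brings the HOMO of partner B at -6.9 eV at B3LYP-D3(BJ)/def2-SVP and the LUMO of partner B at -0.1 eV at B3LYP-D3(BJ)/def2-SVP. The gap from the HOMO of partner A to the LUMO of partner B at B3LYP-D3(BJ)/def2-SVP, 6.7 eV, is smaller than the gap from the HOMO of partner B to the LUMO of partner A at B3LYP-D3(BJ)/def2-SVP, 7.4 eV. The whole step, from the two molecules to the ring, carries a -31.7 kcal/mol reaction energy at ωB97M-V/def2-TZVP//B3LYP-D3(BJ)/def2-SVP in the gas phase, in free energy (low modes after Grimme, 1 M), between the separate, relaxed molecules of the two sides. Reaching the saddle point means bending both partners out of their relaxed shapes. The electronic distortion energy of partner A at B3LYP-D3(BJ)/def2-SVP in the gas phase, 20.2 kcal/mol, is larger than that of partner B, 8.2 kcal/mol. Once bent, the two meet with an electronic interaction energy of -16.2 kcal/mol between the two distorted partners at the transition state at B3LYP-D3(BJ)/def2-SVP in the gas phase. The 20.2 kcal/mol of electronic energy to distort partner A, the 8.2 kcal/mol of electronic energy to distort partner B and the electronic interaction energy of -16.2 kcal/mol between them add up to the barrier of 12.2 kcal/mol in electronic energy above the separated molecules at B3LYP-D3(BJ)/def2-SVP in the gas phase. The step as a whole has to pass a barrier of 29.2 kcal/mol at ωB97M-V/def2-TZVP//B3LYP-D3(BJ)/def2-SVP in the gas phase, in free energy (low modes after Grimme, 1 M), above the separated molecules. The blind forecast of 27.0 kcal/mol for the barrier in free energy (low modes after Grimme, 1 M) above the separated molecules at ωB97M-V/def2-TZVP//B3LYP-D3(BJ)/def2-SVP in the gas phase lies 2.2 kcal/mol under the calculated value.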